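The bonds to be made and broken come straight from the drawing: `CC[C:4](=[O:8])/[CH:2]=[C:6](/C)[O:9][C:5](=O)c1cccc(Cl)c1>>CC/[C:4]([O:8][C:5](=O)c1cccc(Cl)c1)=[CH:2]/[C:6](C)=[O:9]`. O8-C5 forms. O9-C5 breaks. C5 is the carbonyl carbon of the benzoyl group with the chlorine on its ring, and it is the atom that moves between the two oxygens. On the left it hangs on O9, and O9 sits on C6, the carbon that also carries a methyl group. O8 is the ketone oxygen on C4, the carbon with the ethyl group. C2, with its one hydrogen, links C4 and C6, so O8 and O9 stand at the two ends of a chain of three carbons. The rest of the drawing has to rearrange to suit. C4-C2 rises to a double bond and C2-C6 drops to a single bond. C6-O9 rises to a double bond and O8-C4 drops to a single bond. On the right the ketone oxygen is O9, on the methyl side, and the ester oxygen is O8, on the ethyl side. The step drawn here, read from left to right, is a 1,5-shift of an acyl group between the two oxygens of an enol ester of a 1,3-dicarbonyl compound.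

Two things are open. How high is the pass that C5 has to cross between the two oxygens? And how far does that number differ from one level to another?

The saddle point and the minima on both sides were optimised at B3LYP-D3(BJ)/def2-SVP, and each other level here is a single point on those geometries. Energies are given in electronic energy at B3LYP-D3(BJ)/def2-SVP in the gas phase, unless something else is named, and a barrier is counted from the reactant at its lowest located minimum. For the passage of C5 from O9 to O8, the calculation finds a barrier in electronic energy above the reactant at its lowest located minimum at B3LYP-D3(BJ)/def2-SVP in the gas phase that comes to 15.0 kcal/mol. The two sides of the step are separated by a 0.5 kcal/mol reaction energy in electronic energy between the separate, relaxed molecules of the two sides at B3LYP-D3(BJ)/def2-SVP in the gas phase.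

Now the single points on those structures, one level after another. The first brings a barrier in electronic energy above the reactant at its lowest located minimum at M06-2X/6-311+G(d,p)//B3LYP-D3(BJ)/def2-SVP in the gas phase that comes to 17.9 kcal/mol. Beside it stands a 0.4 kcal/mol reaction energy in electronic energy between the separate, relaxed molecules of the two sides at M06-2X/6-311+G(d,p)//B3LYP-D3(BJ)/def2-SVP in the gas phase. Set against B3LYP-D3(BJ)/def2-SVP, M06-2X/6-311+G(d,p)//B3LYP-D3(BJ)/def2-SVP raises the barrier, counted from the reactant at its lowest located minimum, by 2.9 kcal/mol, both in electronic energy in the gas phase.

The second single point keeps the basis set of the geometry's own level and changes the functional. This one brings a barrier in electronic energy above the reactant at its lowest located minimum at ωB97X-D/def2-SVP//B3LYP-D3(BJ)/def2-SVP in the gas phase that comes to 16.8 kcal/mol. For the two sides it has a 0.7 kcal/mol reaction energy in electronic energy between the separate, relaxed molecules of the two sides at ωB97X-D/def2-SVP//B3LYP-D3(BJ)/def2-SVP in the gas phase. Set against B3LYP-D3(BJ)/def2-SVP, ωB97X-D/def2-SVP//B3LYP-D3(BJ)/def2-SVP raises the barrier, counted from the reactant at its lowest located minimum, by 1.7 kcal/mol, both in electronic energy in the gas phase.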